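`C[N+:2](=[CH2:1])[N-:9]C(=O)C(F)(F)F.Fc1cccc([C:6]#[CH:4])c1>>C[N:2]1[CH2:1][C:6](c2cccc(F)c2)=[CH:4][N:9]1C(=O)C(F)(F)F`

`COC(=O)[N-:9][N+:2](C)=[CH2:1].Fc1cccc([C:6]#[CH:4])c1>>COC(=O)[N:9]1[N:2](C)[CH2:1][C:6](c2cccc(F)c2)=[CH:4]1`

The two reactions shown share their class: either one, taken from left to right as drawn, is a 1,3-dipolar cycloaddition of an azomethine imine to an alkyne.

The trifluoromethyl member and the methoxy member start from one and the same alkyne: C6 carries a phenyl ring bearing fluorine, C4 carries a hydrogen, and a triple bond joins the two carbons. The other molecule on the left-hand side has the same reacting core in both members. The methylene carbon C1 is double-bonded to N2, which carries a methyl group and a formal positive charge. N2 is bonded to N9, which carries a formal negative charge and a carbonyl group.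

The right-hand side of each reaction is a single molecule built around a five-membered ring with two neighbouring nitrogens. The ring runs N2, C1, C6, C4, N9 and closes back on N2. In both members, two bonds form: C1-C6 and N9-C4. C1-N2 drops to a single bond, C6-C4 drops from a triple to a double bond, and the formal charges on N2 and N9 are gone.

The one group that changes hangs on the carbonyl carbon bonded to N9: a trifluoromethyl group in the trifluoromethyl member, a methoxy group in the methoxy member. That carbonyl carbon is the one atom between the group and N9, on the left-hand side and on the right-hand side alike, where N9 is a ring atom and the carbonyl carbon stands outside the ring.

Both reaction energies are defined alike: the difference between the separate, relaxed molecules of the two sides, with the left-hand side subtracted; the level B3LYP-D3(BJ)/def2-SVP and electronic energy are common to the four reaction energies; reaction energies are ranked with their signs, the more negative being the lower, and not ranked at 1.0 kcal/mol or less apart; reactants and products keep their gas-phase structures, and the solvent model is applied to these in a single-point calculation.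

The reaction energies in the gas phase are -62.0 kcal/mol (the trifluoromethyl member) and -66.3 kcal/mol (the methoxy member); the two differ by 4.3 kcal/mol, with the methoxy member the lower.

The trifluoromethyl member's reaction energy in a conductor-like polarizable continuum model of acetonitrile amounts to -56.8 kcal/mol, the methoxy member's to -61.4 kcal/mol, so that the methoxy member lies 4.6 kcal/mol lower.

The difference, the methoxy member's reaction energy less the trifluoromethyl member's, is itself a reaction energy: that of a formal exchange, the methoxy member's reaction run forwards and the trifluoromethyl member's run backwards.

Between the gas phase and the conductor-like model of acetonitrile the shifts in reaction energy are +5.2 kcal/mol for the trifluoromethyl member, +4.9 kcal/mol for the methoxy member; that takes the difference from -4.3 kcal/mol to -4.6 kcal/mol: a change of 0.3 kcal/mol.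

The count for this class covers 263 pairs built from 257 reactions: by size, reaction energies shift by 5.7 kcal/mol in the median and differences change by 0.6 kcal/mol; eight in ten differences change by no more than 1.3 kcal/mol; a lower member can be named in the gas phase in 197 pairs: in the conductor-like model of acetonitrile the same member is lower in 179, the other in none, and the call is too close in 18; this pair was itself counted for the class.

For a pair of the class that was not counted, carry the difference in the gas phase over unchanged; eight times out of ten the difference in the conductor-like model of acetonitrile lies within 1.3 kcal/mol of that; in 179 of the 197 ranked pairs the lower member stays the same; single reaction energies are shifted at least twice as much, 5.7 kcal/mol against 0.6 kcal/mol in the median; the counts compare one setting with the other and give no verdict on the continuum model.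

This pair: a change of 0.3 kcal/mol in the difference, within the 1.3 kcal/mol that covers eight pairs in ten; and the methoxy member keeps the lower reaction energy from the gas phase to the conductor-like model of acetonitrile.

How often such an estimate holds was counted on some computed cases of the class; for further cases it may hold less often.

B3LYP-D3(BJ)/def2-SVP puts the gas-phase reaction energies too low: on the same geometries ωB97M-V/def2-TZVP gives -58.8 kcal/mol for the trifluoromethyl member and -63.9 kcal/mol for the methoxy member.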